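Look at the step on the board: `COC(=O)C[N+:8](=[CH2:6])[O-:9].CN(C)[C:2]#[C:7]C>>COC(=O)C[N:8]1[CH2:6][C:7](C)=[C:2](N(C)C)[O:9]1`. What sits on the reacting atoms? In the alkyne partner, C2 carries a dimethylamino group and C7 carries a methyl group, and these two carbons share the triple bond. In the other partner, C6 is a bare methylene end and O9 sits on N8. N8 also carries a carbon that bears the ester group. Which bonds must form? You can read them off the product: C6-C7 and O9-C2 are the new bonds, and the ring drawn there has five atoms.

The step drawn here, read from left to right, is a 1,3-dipolar cycloaddition of a nitrone to an alkyne.

What would you forecast from these structures alone? The forecaster reasoned that the dimethylamino group pushed electron density onto C7 and made it a nucleophilic carbon. It judged that C6 would be the electrophilic end of the dipole. The forecaster thought that this match would ease the climb, and it reasoned that bending the linear alkyne would still carry a real cost. For the reaction energy, the forecaster argued that trading two pi bonds for two sigma bonds should release a great deal of energy, and it expected the weak nitrogen-oxygen bond to take a little of that back.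

So how high is the barrier? For everything that comes next, here the level is ωB97M-V/def2-TZVP//B3LYP-D3(BJ)/def2-SVP in the gas phase, energies are told in electronic energy and a barrier is measured from the complex of the two partners, save where something else is named. The calculation places the saddle point at a barrier of 16.4 kcal/mol above the complex of the two partners, in electronic energy at ωB97M-V/def2-TZVP//B3LYP-D3(BJ)/def2-SVP in the gas phase. The blind forecast of 11.0 kcal/mol for the barrier in electronic energy above the complex of the two partners at ωB97M-V/def2-TZVP//B3LYP-D3(BJ)/def2-SVP in the gas phase turned out 5.4 kcal/mol too low.

Now you can climb through the kinds of energy. Zero-point energy is the vibrational energy that a molecule keeps even in its lowest state. With that term included, you arrive at a barrier of 16.6 kcal/mol above the complex of the two partners, in electronic energy with zero-point energy at ωB97M-V/def2-TZVP//B3LYP-D3(BJ)/def2-SVP in the gas phase. Enthalpy comes next, at a barrier of 15.6 kcal/mol above the complex of the two partners, in enthalpy at ωB97M-V/def2-TZVP//B3LYP-D3(BJ)/def2-SVP in the gas phase. What about free energy? Here you meet a barrier of 18.5 kcal/mol above the complex of the two partners, in free energy (harmonic, 1 atm) at ωB97M-V/def2-TZVP//B3LYP-D3(BJ)/def2-SVP in the gas phase. Treat the low modes differently and you find a barrier of 17.8 kcal/mol above the complex of the two partners, in free energy (low modes after Grimme, 1 atm) at ωB97M-V/def2-TZVP//B3LYP-D3(BJ)/def2-SVP in the gas phase. Now the standard state: the harmonic treatment gives a barrier of 18.5 kcal/mol above the complex of the two partners, in free energy (harmonic, 1 M) at ωB97M-V/def2-TZVP//B3LYP-D3(BJ)/def2-SVP in the gas phase, and the low-mode treatment gives a barrier of 17.8 kcal/mol above the complex of the two partners, in free energy (low modes after Grimme, 1 M) at ωB97M-V/def2-TZVP//B3LYP-D3(BJ)/def2-SVP in the gas phase.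

Where does the step lead? The path ends with a reaction energy that comes to -51.0 kcal/mol between the minima at the two ends of the path, in electronic energy at ωB97M-V/def2-TZVP//B3LYP-D3(BJ)/def2-SVP in the gas phase. Beside it stands a reaction energy that comes to -46.2 kcal/mol between the minima at the two ends of the path, in electronic energy at B3LYP-D3(BJ)/def2-SVP in the gas phase. The blind forecast of -47.0 kcal/mol for the reaction energy in electronic energy between the minima at the two ends of the path at ωB97M-V/def2-TZVP//B3LYP-D3(BJ)/def2-SVP in the gas phase turned out 4.0 kcal/mol too high.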